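In `[H]/[N:7]=[CH:9]\CN.O=[CH:1]O>>NC[CH2:9][NH:7][C:1](=O)O` the bonds to be made are C9-H1 and N7-C1, and the bond to be broken is C1-H1. A carbon-hydrogen bond forms, a carbon-nitrogen bond forms, a carbon-hydrogen bond breaks and a carbon-nitrogen double bond becomes a single bond: this step and the other members of its class, steps that start from two molecules, taken from a public data set and computed anew, share this pattern of bonds. In the steps of one class the same bonds change and the same ones share an atom; the members have at most 9 non-hydrogen atoms. One partner is an imine: N7 bears one hydrogen and a double bond to C9, and C9 bears one hydrogen and an aminomethyl group, a methylene carbon that carries a primary amino group. The other partner is formic acid, whose C1 bears a carbonyl oxygen, a hydroxyl group and the hydrogen H1. Neither molecule carries a formal charge. H1 passes from the carbon of the acid to the imine carbon, and the acid carbon attaches to the imine nitrogen; C9-N7 drops to a single bond in the same step. At the saddle point the reacting atoms C9, N7, C1 and H1 form a ring of four atoms. The product is a carbamic acid: N7 now bears C1, C9 and one hydrogen, C1 is the carbon of the carbamic acid group, and C9 has become a methylene carbon bearing two hydrogens, the former H1 among them. The geometries come from B3LYP-D3(BJ)/def2-SVP; the barriers, electronic energies in the gas phase, count from the separated molecules. Between B3LYP/def2-SVP and B3LYP-D3(BJ)/def2-SVP this step's barrier moves by -3.6 kcal/mol: from 65.2 kcal/mol to 61.6 kcal/mol. Eight of ten of the 32 steps of its class computed alike show a move between -5.8 kcal/mol and -3.5 kcal/mol, with a median of -4.7 kcal/mol: this step lies inside that span. The barrier at B3LYP-D3(BJ)/def2-SVP of a next step computed alike is estimated by its barrier at B3LYP/def2-SVP with the class's median added, give or take 1.2 kcal/mol: eight of ten or more of the counted steps lay inside. With nothing added this step's barrier at B3LYP/def2-SVP lies 3.6 kcal/mol from the one at B3LYP-D3(BJ)/def2-SVP; the class's median brings it to 60.5 kcal/mol, which is 1.1 kcal/mol off: within the allowance. This step belongs to the 32 steps counted.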